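`C[CH:8]=[C:6]=O.FC(F)[CH:9]=[O:2]`

Groups on the reacting atoms, read off the drawing: the ketene carbon C8 carries a methyl group and one hydrogen, and its neighbour C6 carries a doubly bonded oxygen besides C8. On the other partner, the aldehyde carbon C9 carries one hydrogen and a difluoromethyl group, with both fluorines on that side carbon and none on C9 itself. O2 is the aldehyde oxygen, bonded to C9 alone. With labels, the step is `C[CH:8]=[C:6]=O.FC(F)[CH:9]=[O:2]>>C[C@@H:8]1[C:6](=O)[O:2][C@@H:9]1C(F)F`. The step drawn here, read from left to right, is a [2+2] cycloaddition of a ketene with a carbonyl compound to a beta-lactone.

Each partner contributes two atoms. The ketene offers its C8-C6 double bond and the aldehyde offers its C9-O2 double bond. Two bonds form between the molecules. C8-C9 joins the methyl-bearing carbon of the ketene to the aldehyde carbon, and C6-O2 joins the carbonyl carbon of the ketene to the aldehyde oxygen. C8-C6 drops to a single bond. C9-O2 drops to a single bond. Note to self on the oxygens: the ketene's own oxygen stays doubly bonded to C6 throughout the drawn change, and it is a different atom from O2. The methyl group and the difluoromethyl group keep all their bonds as well, and none of these appears among the changes.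

New in the product is a four-membered ring, running C8, C6, O2, C9 and back to C8. C6 is now a ring carbonyl carbon bonded to O2, O2 is a ring oxygen with two single bonds, and C8 and C9 are each drawn as a stereocentre.

Counted from the separated molecules: electronic energies, gas phase, geometries from B3LYP-D3(BJ)/def2-SVP throughout. Between B3LYP/def2-SVP and B3LYP-D3(BJ)/def2-SVP this step's barrier moves by -5.4 kcal/mol: from 22.5 kcal/mol to 17.1 kcal/mol. The class's own record, 357 steps computed alike: a median move of -5.8 kcal/mol, eight of ten from -7.6 kcal/mol to -4.4 kcal/mol: this step lies inside that span. In eight of ten or more of these steps the class's median, added to the barrier at B3LYP/def2-SVP, gave the barrier at B3LYP-D3(BJ)/def2-SVP to within 1.8 kcal/mol: on a next step of the class computed alike allow for that much. This step's own sum, 16.7 kcal/mol, misses its barrier at B3LYP-D3(BJ)/def2-SVP by 0.4 kcal/mol: within the allowance.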